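Hydrogen, a methyl group and a para-tolyl group are what sit on the reacting atoms in `[CH:3]#[N+:8][NH-:4].Cc1ccc([C:1]#[C:5]C)cc1>>Cc1ccc(-[c:1]2[cH:3][n:8][nH:4][c:5]2C)cc1`. The step drawn here, read from left to right, is a 1,3-dipolar cycloaddition of a nitrile imine to an alkyne. In the nitrile imine `[CH:3]#[N+:8][NH-:4]`, the terminal carbon C3 carries one hydrogen and a triple bond to N8, which bears the formal positive charge; N8 is singly bonded to N4, which bears the formal negative charge and one hydrogen. In the alkyne `C[C:5]#[C:1]c1ccc(C)cc1`, the triple bond C1-C5 has the para-tolyl group on C1 and the methyl group on C5. Two bonds form: C3-C1 joins the carbon end of the nitrile imine to the alkyne carbon bearing the para-tolyl group, and N4-C5 joins the nitrogen end to the alkyne carbon bearing the methyl group. The product `Cc1ccc(-[c:1]2[cH:3][n:8][nH:4][c:5]2C)cc1` holds a new five-membered ring with its two nitrogens adjacent and carries no formal charges: C3 and N4 each bear one hydrogen, N8 bears none, C1 bears the para-tolyl group and C5 the methyl group. On geometries from B3LYP-D3(BJ)/def2-SVP throughout: electronic energies in the gas phase, with barriers from the complex of the two partners. -1.5 kcal/mol: by so much this step's barrier moves from M06-2X/def2-TZVP, 17.6 kcal/mol, to ωB97M-V/def2-TZVP, 16.1 kcal/mol. Computed alike, 121 steps of its class show a median move of -1.3 kcal/mol; eight of ten moves range from -1.9 kcal/mol to -0.9 kcal/mol: this step lies inside that span. The ωB97M-V/def2-TZVP barrier of a next step computed alike is estimated from its M06-2X/def2-TZVP barrier by adding the class's median, and 0.6 kcal/mol is the allowance: in eight of ten cases or more a counted step stayed within the allowance. With nothing added this step's barriers at M06-2X/def2-TZVP and at ωB97M-V/def2-TZVP lie 1.5 kcal/mol apart; the sum with the median is 16.3 kcal/mol, 0.2 kcal/mol the distance left: within the allowance. None of the 121 steps counted is this step.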